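To the forecaster, the first thought on seeing `C=[CH:3][N:9](N)C(=O)[N:7]=[CH2:2]` beside `C=[CH:3][N+:7](/C([O-])=[N:9]/N)=[CH2:2]` was that of a vinyl group handed from one nitrogen of a urea-like unit to the other. As drawn, C3 is the substituted carbon of the vinyl group. In the reactant it is attached to N9, the nitrogen that also carries the amino group and the carbonyl carbon. N7 stands on the other side of that carbonyl carbon and is doubly bonded to the methylene carbon C2. In the product N9-C3 breaks and C3-N7 forms. N7 then carries a formal positive charge, the oxygen, now singly bonded, a formal negative one, and N9 is drawn with a double bond to the former carbonyl carbon.

The forecaster pictured the passage as a small cyclic arrangement of C3, N9, the carbonyl carbon and N7. It reasoned that overlap in such an arrangement should be poor. In the forecaster's view a vinyl carbon would migrate with more difficulty than a hydrogen, because its orbital is directional. The forecaster thought the charge-separated product should lie above the neutral reactant, since no surrounding medium would steady the charges. The forecaster inferred that the climb would cost a great deal of energy. It reasoned further that a step running up in energy should have a late transition state, and that the breaking bond would already be long there while the forming bond would not yet be short. The forecaster expected the breaking distance to be somewhat the longer of the two.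

The geometry of the saddle point comes first. The optimised structure is characterised by a single imaginary frequency of 505i cm-1. Within that mode, of the stretching of the two forming and breaking bonds in the imaginary mode, N9-C3 makes up 60%. The new bond is found as C3-N7 at 1.61 Å at the transition state, to be set beside C3-N7 at 1.43 Å at the product end of the path. On this distance, the blind forecast of 1.95 Å for C3-N7 at the transition state came out 0.34 Å too long. The departing bond starts as N9-C3 at 1.41 Å at the reactant end of the path, and the saddle point has N9-C3 at 1.76 Å at the transition state. The forecast of 2.05 Å for N9-C3 came out 0.29 Å too long.

How far each bond has come is a question for the bond orders, with one convention stated beforehand: the bond orders are of Wiberg's kind, in the IAO basis and the charges are IAO charges, at B3LYP-D3(BJ)/def2-SVP. The analysis gives C3-N7 with a bond order of 0.72 at the transition state and N9-C3 with a bond order of 0.54. Expressed as progress, C3-N7 has made 69% of its change in bond order, while N9-C3 has made 50% of its change in bond order. The methylene bond, drawn double on both sides, appears as C2-N7 with a bond order of 1.74. The charges of the three reacting atoms can be read in pairs. The receiving nitrogen carries -0.30 e on N7 at the reactant end of the path and -0.07 e on N7 at the transition state. For the nitrogen that gives up the vinyl group the values are -0.07 e on N9 at the reactant end of the path and -0.17 e on N9 at the transition state. The migrating carbon has -0.05 e on C3 at the reactant end of the path and 0.03 e on C3 at the transition state. Across the pair of bonds, the two forming and breaking bonds have made 60% of their change in bond order on average, and the calculation assigns a synchronicity of 0.84 at the transition state. As to the course of the path, the path runs in one stage. Regarding where the saddle point lies along it, the blind forecast that the transition state would be late does not hold: the saddle point is central.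

The energies remain, and their convention is this: what follows is electronic energy at ωB97M-V/def2-TZVP on geometries from B3LYP-D3(BJ)/def2-SVP in the gas phase wherever nothing else is named, with each barrier counted from the minimum at the reactant end of the path. Between reactant and product the calculation finds a reaction energy in electronic energy between the minima at the two ends of the path at ωB97M-V/def2-TZVP//B3LYP-D3(BJ)/def2-SVP in the gas phase that comes to 21.1 kcal/mol. The migration itself requires a barrier of 55.8 kcal/mol in electronic energy above the minimum at the reactant end of the path at ωB97M-V/def2-TZVP//B3LYP-D3(BJ)/def2-SVP in the gas phase. For that quantity, the blind forecast of 48.0 kcal/mol for the barrier in electronic energy above the minimum at the reactant end of the path at ωB97M-V/def2-TZVP//B3LYP-D3(BJ)/def2-SVP in the gas phase came out 7.8 kcal/mol too low.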